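The question set is to follow the reaction `COC(=O)[C:3]#[N+:9][N-:4]C.CO/[CH:8]=[CH:6]/C>>COC(=O)[C:3]1=[N:9][N:4](C)[C@H:6](C)[C@H:8]1OC` along its path, from the two partners to the ring, and to locate its transition state.

In `COC(=O)[C:3]#[N+:9][N-:4]C` the reacting chain runs through C3, N9 and N4. C3 carries the ester group and is joined by a triple bond to N9, which bears the formal positive charge. N9 is singly bonded to N4, which bears the formal negative charge and a methyl group. In `CO/[CH:8]=[CH:6]/C` the reacting atoms are C8 and C6, joined by a double bond. C8 carries the methoxy group and a hydrogen, and C6 carries a methyl group and a hydrogen.

In `COC(=O)[C:3]1=[N:9][N:4](C)[C@H:6](C)[C@H:8]1OC` C3 still bears the ester group and is bonded to C8, while N4 still bears its methyl group and is bonded to C6. The product has a five-membered ring, and its drawing carries no formal charge. Two bonds form, C3-C8 and N4-C6. C3-N9 drops to a double bond, and C8-C6 drops to a single bond.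

As drawn, from left to right, this step is a 1,3-dipolar cycloaddition of a nitrile imine to an alkene.

Energies and bond orders enter from here on. As a convention, the level is B3LYP-D3(BJ)/def2-SVP in the gas phase, the energies are given in electronic energy and a barrier is counted from the complex of the two partners, unless something else is named. Likewise, by bond order is meant the Wiberg bond order in the IAO basis. The path runs in one stage.

The atoms to watch are the pair C3 and C8 and the pair N4 and C6: 1% into the stretch of the path in which the bonds change, the electronic energy at B3LYP-D3(BJ)/def2-SVP in the gas phase stands at 5.3 kcal/mol above the complex of the two partners; C3-C8 is 2.62 Å long (bond order 0.06), N4-C6 is 2.76 Å long (0.05).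

Where does the transition state lie? The transition state is reached at 28% of the stretch of the path in which the bonds change.

How much of their change in bond order have the two forming bonds made there? The two forming bonds have made 23% of their change in bond order at the transition state, on average: by that measure (under 40% early, over 60% late) it is early; where it lies on the way, in per cent of the stretch, is another measure.

How high is the transition state? The climb comes out as an 8.8 kcal/mol barrier at B3LYP-D3(BJ)/def2-SVP in the gas phase, in electronic energy, above the complex of the two partners. Beside it stands a 12.1 kcal/mol barrier at ωB97M-V/def2-TZVP//B3LYP-D3(BJ)/def2-SVP in the gas phase, in electronic energy, above the complex of the two partners.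

Turn now to C3-C8 and N4-C6 once more, at a point beyond the transition state: 74% into the stretch of the path in which the bonds change, the electronic energy at B3LYP-D3(BJ)/def2-SVP in the gas phase stands at 18.5 kcal/mol below the complex of the two partners; C3-C8 is 1.59 Å long (bond order 0.91), N4-C6 is 2.04 Å long (0.64).

At 74% of that stretch the path is not yet at its end: the energy there lies 40.7 kcal/mol above the minimum at the product end of the path. The calculation gives a reaction energy of -59.2 kcal/mol at B3LYP-D3(BJ)/def2-SVP in the gas phase, in electronic energy, between the minima at the two ends of the path.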